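The forecaster thought at once of a dipole adding across a ring double bond that has a carbonyl group on either side. It reasoned that the filled orbital of the dipole would donate into the empty orbital of that double bond. The forecaster argued that the carbon end of the dipole should carry the heavier share of this orbital, so the new carbon-carbon bond was expected to be the tighter of the two at the saddle point. The nitrogen-carbon contact was expected to be clearly the longer one. The forecaster judged that such a well-suited pair should meet only a moderate climb from the preformed complex. It reasoned that both new bonds would still stand away from their final lengths, and that the release of energy on making them should place the saddle point early.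

What has to be known before any of this can be tested? To begin with, who is who: partner A is `[CH2:2]=[N+:8]=[N-:4]`, which bears C2, N4 and N8, and partner B is `COC(=O)C1=CC(=O)[CH:9]=[CH:6]C1=O`, which bears C6 and C9. As drawn, C2-C6 forms and N4-C9 forms, so a five-membered ring with two nitrogen atoms is fused onto the six-membered ring. Does this happen in one go? In the calculation, the path has a single stage, and the reacting atoms make up a ring of five at the saddle point.

How close has the carbon end come? The optimised saddle point has C2-C6 at 2.12 Å at the transition state. The forecast of 2.22 Å for C2-C6 is 0.10 Å longer than the calculated value and counts as a hit. And the nitrogen end? There the same structure shows N4-C9 at 2.34 Å. On this second distance, the forecast of 2.62 Å for N4-C9 is 0.28 Å longer than the calculated value. For scale, the finished ring has C2-C6 at 1.55 Å at the product end of the path and N4-C9 at 1.51 Å.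

Distances alone say nothing of how much bonding there is, and for that a convention is needed: the charges are IAO charges and the bond orders are of Wiberg's kind, in the IAO basis, at B3LYP-D3(BJ)/def2-SVP. By that count, C2-C6 has covered 42% of the way to its product bond order at the transition state, and N4-C9 has covered 28% of the way to its product bond order. Does charge move between the molecules? It does: partner A has given up 0.22 e of charge at the transition state. Where along the path does all this put the saddle point? On average the two forming bonds stand at 35% of their change in bond order at the transition state. The blind forecast that the transition state would be early holds: the saddle point is early.

That leaves the question of height, and an energy means nothing until its terms are fixed: the level is ωB97M-V/def2-TZVP//B3LYP-D3(BJ)/def2-SVP in the gas phase and the energies are given in electronic energy, unless something else is named; a barrier is counted from the complex of the two partners. How much does the ring closure give back? The computed path ends with a -26.1 kcal/mol reaction energy in electronic energy between the minima at the two ends of the path at ωB97M-V/def2-TZVP//B3LYP-D3(BJ)/def2-SVP in the gas phase. Does the climb depend on the functional chosen? The comparison is direct: with the saddle point and the minima on both sides kept as optimised at B3LYP-D3(BJ)/def2-SVP, the barrier in electronic energy above the complex of the two partners in the gas phase comes to 13.5 kcal/mol at B3LYP-D3(BJ)/def2-SVP, 13.8 kcal/mol at M06-2X/6-311+G(d,p), 13.7 kcal/mol at M06-2X/6-31G(d), 13.5 kcal/mol at ωB97X-D/6-311+G(d,p) and 13.5 kcal/mol at ωB97M-V/def2-TZVP. What does shaping each molecule cost? Here the electronic distortion energy of partner A at B3LYP-D3(BJ)/def2-SVP in the gas phase, 18.5 kcal/mol, is larger than that of partner B, 8.7 kcal/mol. The figure to be judged is a 13.5 kcal/mol barrier in electronic energy above the complex of the two partners at ωB97M-V/def2-TZVP//B3LYP-D3(BJ)/def2-SVP in the gas phase. As to that height, the blind forecast of 12.0 kcal/mol for the barrier in electronic energy above the complex of the two partners at ωB97M-V/def2-TZVP//B3LYP-D3(BJ)/def2-SVP in the gas phase lies 1.5 kcal/mol under the calculated value and counts as a hit.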